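Exam question: in `COC=[C:5]=[O:9].CC(C)[C:1](C)=[C:3]=O>>CO/C=[C:5]1\[O:9][C:3](=O)[C@:1]1(C)C(C)C`, which bonds between the labelled atoms have to be made and which broken, and what does the calculation say of the step's reaction energy?

The step drawn here, read from left to right, is a [2+2] cycloaddition of two ketenes to a 4-alkylidene beta-lactone (the diketene type).

Two bonds have to be made. C1-C5 forms, between the substituted end of one ketene and the central carbon of the other, and C3-O9 forms, between the central carbon of that first ketene and the oxygen of the second. No link between these atoms is severed outright: C1-C3 drops to a single bond, and C5-O9 drops to a single bond.

On the left, `COC=[C:5]=[O:9]` is the ketene with C5 and O9 as its reacting pair; the carbon next to C5 bears a methoxy group and a hydrogen. The other ketene, `C[C:1](=[C:3]=O)C(C)C`, has C1 and C3 as its reacting pair, and C1 bears a methyl and an isopropyl group.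

The right side is one molecule, `CO/C=[C:5]1\[O:9][C:3](=O)[C@:1]1(C)C(C)C`, and it holds a four-membered ring. Its ring atoms, in order, are C1, C3, O9 and C5. In the product C3 is the carbonyl carbon of the lactone, and C5 carries the double bond outside the ring, to the carbon with the methoxy group. C1 is a stereocentre as drawn.

A reaction energy here is the product side's energy less the reactant side's, taken between the separate, relaxed molecules of the two sides; throughout this class two molecules become one; everything here is at B3LYP-D3(BJ)/def2-SVP in the gas phase, the geometries and harmonic frequencies too; free energies are for ideal gases at 298.15 K, each species at 1 atm.

The electronic reaction energy of this step, -42.8 kcal/mol, becomes -24.0 kcal/mol in free energy: the correction amounts to +18.8 kcal/mol.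

The entropy term alone comes to +15.4 kcal/mol: the product is one molecule where two moved and turned freely, and that motion is now vibration; the rest of the correction, +3.4 kcal/mol, is zero-point energy and thermal enthalpy.

Whatever the class, over 22,021 computed steps in which two molecules become one, the largest with 28 non-hydrogen atoms, the correction has a median of +18.1 kcal/mol, and four in five lie between +16.1 kcal/mol and +19.7 kcal/mol; so a step of no known class is estimated by its electronic reaction energy plus 18.1 kcal/mol, with 2.0 kcal/mol as the margin. That count is mostly of cycloadditions, though, and a whole class of any kind can lie outside its margin, often at about 15 kcal/mol.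

Counting this class alone, 134 steps give a median correction of +17.4 kcal/mol, four in five between +16.9 kcal/mol and +18.1 kcal/mol; this step lies over that range.

The finer rule puts the reaction energy in free energy of a further step of the class at its electronic reaction energy plus 17.4 kcal/mol, margin 0.7 kcal/mol, as far as that range reaches from the median; what the margin covers is the correction's spread, not the error of a reaction energy.

For this step the count of molecules alone leads to -24.7 kcal/mol, the calculation to -24.0 kcal/mol: a gap of 0.7 kcal/mol, inside the count's margin of 2.0 kcal/mol.

By the class's rule the estimate is -42.8 kcal/mol plus 17.4 kcal/mol, or -25.4 kcal/mol: a gap of 1.4 kcal/mol to the computed -24.0 kcal/mol, outside that rule's margin of 0.7 kcal/mol; here the coarser rule comes nearer.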